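The bonds to be made and broken stand between the labelled atoms of `CC[C:6](=[CH2:7])[N-:5][N+:8]#[C:1]C>>CC[C:6]1=[N:5][N:8]=[C:1](C)[CH2:7]1`. The step drawn here, read from left to right, is a 1,5-electrocyclisation of an N-vinyl nitrile imine. The reactant is an open chain running C7, C6, N5, N8, C1, with a formal negative charge on N5 and a formal positive charge on N8. C1-C7 forms between the two ends of that chain, and it is the one new bond of the drawing. No pair of atoms loses its connection as drawn. The carbon-nitrogen triple bond at C1 is drawn double on the product side. C6-C7 drops to a single bond. N5-C6 rises to a double bond. At the reacting ends, C1 carries a methyl group and C7 is a methylene end with two hydrogens; the ethyl group stands on C6. The product is a neutral five-membered ring with two adjacent nitrogen atoms and two carbon-nitrogen double bonds. In this class one molecule becomes another; energies, geometries and harmonic frequencies alike come from B3LYP-D3(BJ)/def2-SVP, gas phase; both reaction energies are taken between the reactant and the product, each at its lowest located minimum, the reactant side's energy being taken off the product side's. In electronic energy the reaction energy is -40.0 kcal/mol, with zero-point energy -38.7 kcal/mol: this step's correction comes to +1.3 kcal/mol. Every vibration keeps some energy even at absolute zero, its zero-point energy; the number of molecules stays the same, so no free motion is traded for vibration: the correction comes from vibrations that have grown stiffer or softer. Taking every class together, over 14,077 computed steps in which one molecule becomes another, none larger than 26 non-hydrogen atoms, the middle one of the corrections is 0.0 kcal/mol; four in five stay between -0.9 kcal/mol and +1.8 kcal/mol; where no class is known, nothing is added to the electronic reaction energy; keep a margin of 1.8 kcal/mol. For the 133 steps counted in this class alone the correction has a median of +1.5 kcal/mol and spans +1.2 kcal/mol to +1.7 kcal/mol in four cases of five; this step lies inside that range. The class's rule gives a further step's reaction energy with zero-point energy as its electronic reaction energy plus 1.5 kcal/mol, give or take 0.3 kcal/mol, that range's farthest reach from its median; a margin here is on the correction alone, not on the reaction energy's own accuracy. Here the rule by the count of molecules leaves -40.0 kcal/mol as it stands, and the calculation gives -38.7 kcal/mol: a gap of 1.3 kcal/mol, inside that rule's margin of 1.8 kcal/mol. Worked with the class's median, -40.0 kcal/mol plus 1.5 kcal/mol comes to -38.5 kcal/mol, 0.2 kcal/mol from the computed -38.7 kcal/mol, inside the class's margin of 0.3 kcal/mol; here the class's rule comes nearer. B3LYP-D3(BJ)/def2-SVP puts this step's electronic reaction energy too high: on the same geometries ωB97M-V/def2-TZVP gives -50.9 kcal/mol.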